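`Cl/[CH:7]=[CH:9]/[CH:5]=[CH2:6].COC(=O)[C:4](F)=[CH2:8]>>COC(=O)[C@:4]1(F)[C@H:7](Cl)[CH:9]=[CH:5][CH2:6][CH2:8]1`

`Cl/[CH:7]=[CH:9]/[CH:5]=[CH2:6].COC(=O)[C:4](Cl)=[CH2:8]>>COC(=O)[C@:4]1(Cl)[C@H:7](Cl)[CH:9]=[CH:5][CH2:6][CH2:8]1`

The two reactions drawn here belong to one class: read from left to right, each is a Diels-Alder reaction.

One atom separates these two drawings: the fluoro member carries fluorine on C4, and the chloro member carries chlorine there. The diene is the same in both, a four-carbon chain C7, C9, C5, C6 with double bonds C9-C7 and C6-C5, a chlorine on C7 and a bare methylene end at C6. The partner is a methyl acrylate: C4 and C8 share the double bond, C8 is a methylene end, and C4 holds the methyl ester group as well as the halogen. In both reactions two bonds form, C6-C8 and C7-C4, and no bond breaks outright. C9-C7 and C6-C5 drop to single bonds, C5-C9 rises to a double bond, and C8-C4 drops to a single bond. The changed halogen sits directly on C4, an atom that gains a bond, the new link to C7. Each product is a cyclohexene: a six-membered ring of C4, C7, C9, C5, C6 and C8, with its one double bond at C5-C9. C4 bears the ester group and the fluorine or chlorine, and C7, next door, bears the chlorine that came with the diene. C6 and C8 are ring methylenes.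

All barriers here come from one level, B3LYP-D3(BJ)/def2-SVP, in the gas phase; each structure is optimised at B3LYP-D3(BJ)/def2-SVP, and the harmonic frequencies are computed on it at the same level; gaps of 1.0 kcal/mol or less are left uncalled; the two barriers have the same kind of zero: the separated molecules; the free energies are for 298.15 K, each molecule taken as an ideal gas at 1 atm; the free energy, unlike the electronic energy, counts that two separate molecules give up free motion to reach one saddle point. In electronic energy, the fluoro member has a barrier of 10.2 kcal/mol and the chloro member one of 7.6 kcal/mol: the chloro member has the lower barrier, by 2.6 kcal/mol. The fluoro member's barrier stands at 25.3 kcal/mol and the chloro member's at 22.9 kcal/mol in free energy, a gap of 2.4 kcal/mol with the chloro member as the lower. From electronic energy to free energy the fluoro member's barrier moves by +15.1 kcal/mol and the chloro member's by +15.3 kcal/mol; taken as the chloro member's barrier less the fluoro member's, the gap is -2.6 kcal/mol in electronic energy and -2.4 kcal/mol in free energy, a move of 0.2 kcal/mol. Across 3,505 counted pairs of 3,749 reactions in this class, 15.0 kcal/mol is the median size of a barrier's move and 0.3 kcal/mol that of a gap's; eight of ten gaps move by 0.7 kcal/mol or less; the order that is called in electronic energy, in 2,051 pairs, stands in free energy in 1,832, is turned round in 1 and is too close to call in 218; this pair is among those counted. With a further pair of the class in view, what the gap is in electronic energy serves as the estimate in free energy, and eight of ten stay within 0.7 kcal/mol of that; a barrier by itself moves by 15.0 kcal/mol in the median, at least twice as far as a gap (0.3 kcal/mol); these numbers leave aside how near the harmonic treatment comes to the truth. This pair's own move of the gap, 0.2 kcal/mol, lies within the 0.7 kcal/mol that covers eight cases of ten; the pair's order holds: the chloro member has the lower barrier in electronic energy and in free energy.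

How often such an estimate holds was counted on some computed cases of the class; for further cases it may hold less often.

Outside that comparison, on the same geometries, the more reliable ωB97M-V/def2-TZVP gives electronic barriers of 18.6 kcal/mol for the fluoro member and 16.3 kcal/mol for the chloro member.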